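`Brc1ccc([C:7]#[N+:3][N-:4][C:10]2=[C:9]([CH3:5])CCC2)cc1`

A bromophenyl ring, with the bromine para to C7, sits on C7, and a methyl group, C5, sits on C9 in the step drawn as `Brc1ccc([C:7]#[N+:3][N-:4][C:10]2=[C:9]([CH3:5])CCC2)cc1>>Brc1ccc(/[CH:7]=[N:3]/[N:4]=[C:10]2/CCC[C:9]2=[CH2:5])cc1`. As drawn, from left to right, this step is a [1,6] shift of hydrogen from a methyl group, cis to the dipole on the far carbon of the vinyl group, to the nitrile carbon of an N-vinyl nitrile imine, giving an azine. This shift is one of two rival steps of this nitrile imine, and this calculation does not show it to beat the other, ring closure to a 4H-pyrazole.

The reactant `[CH3:5][C:9]1=[C:10]([N-:4][N+:3]#[C:7]c2ccc(Br)cc2)CCC1` is a nitrile imine. C7 is triple-bonded to N3, which carries the formal positive charge, and N3 is bonded to N4, which carries the formal negative charge. N4 is bonded to C10, a carbon of a five-membered carbocycle whose double bond runs from C10 to C9, and three methylene groups link C9 back to C10. The migrating atom is H5, one of the three hydrogens on C5. C7 carries no hydrogen in the reactant: its two partners are the aryl ring and N3.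

The C5-H5 bond breaks and the H5-C7 bond forms as H5 passes from C5 to C7. C5-C9 rises to a double bond, which lies outside the ring in the product. C9-C10 drops to a single bond, and C10-N4 rises to a double bond. N3-C7, triple in the reactant as drawn, is a double bond in the product. The product `[CH2:5]=[C:9]1CCC/[C:10]1=[N:4]/[N:3]=[CH:7]/c1ccc(Br)cc1` is drawn with neutral atoms throughout, with C7 bearing the former H5 and the aryl ring, and with C5 as a terminal methylene group on C9.

A solvent model enters by single points alone, on the geometries optimised in the gas phase; the barriers told here are electronic energies, all at B3LYP-D3(BJ)/def2-SVP; every barrier is taken from the reactant at its lowest located minimum. In the gas phase this step's barrier is 25.2 kcal/mol; in a conductor-like polarizable continuum model of acetonitrile it is 24.6 kcal/mol, and the shift is -0.6 kcal/mol. Across the 99 steps counted in this class, the barrier shifts by a median of -0.7 kcal/mol, in eight of ten steps by -1.1 kcal/mol to -0.3 kcal/mol; this step is one of the counted; it lies within that span. When a further step of the class is taken up, to get the barrier in the conductor-like model of acetonitrile, take 0.7 kcal/mol off the one in the gas phase; the margin on that is 0.4 kcal/mol, the farthest that the span runs from its median; the margin takes up the spread of the shift: how near a continuum model comes to a real solvent is another matter; more than half of the median shift is margin here (0.4 kcal/mol of 0.7 kcal/mol): the direction carries to a further step, the size much less so. With this step's own numbers the rule reads 25.2 kcal/mol less 0.7 kcal/mol, or 24.5 kcal/mol; the calculation in the conductor-like model of acetonitrile gives 24.6 kcal/mol; the two lie 0.1 kcal/mol apart, inside the margin; without the 0.7 kcal/mol of the rule the gap is 0.6 kcal/mol.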